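I read the drawing and commit to what it shows. Here is the reaction: `COC(=O)[N:5]=[N+:6]=[N-:4].CCO[CH:1]=[C:2](C)C>>CCO[C@@H:1]1[N:5](C(=O)OC)[N:6]=[N:4][C:2]1(C)C`. On the azide, N5 carries the ester group. The carbonyl carbon of that group is bonded straight to N5, and a methoxy group stands on the same carbon. N6 is the middle nitrogen, bonded to N5 and to N4, and it bears the formal plus charge. N4 is the terminal nitrogen, and it bears the formal minus charge. On the other molecule, C1 and C2 are the two ends of the double bond. C1 carries the ethoxy group and one hydrogen. C2 carries two methyl groups and no hydrogen.

As drawn, from left to right, this step is a 1,3-dipolar cycloaddition of an azide to an alkene.

Now I compare the two sides. N5-C1 forms. N4-C2 forms. C1-C2 drops to a single bond, and so does N5-N6. The drawn product has a ring of five atoms: C1, N5, N6, N4 and C2. In that ring, C1 keeps its ethoxy group and its hydrogen, N5 keeps the ester group, and C2 keeps both methyl groups. N6 and N4 are drawn with a double bond between them. That is my map, and I hold on to it. What stays open I take up as I reach it.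

I fix my terms now. What follows is electronic energy at B3LYP-D3(BJ)/def2-SVP in the gas phase, with each barrier counted from the complex of the two partners, wherever nothing else is named. Also, the bond orders are of Wiberg's kind, in the IAO basis.

I look at N4-C2 and N5-C1. 25% of the way along the stretch of the path in which the bonds change, the electronic energy at B3LYP-D3(BJ)/def2-SVP in the gas phase lies 17.3 kcal/mol above the complex of the two partners; N5-C1 measures 2.46 Å (bond order 0.14), N4-C2 measures 2.20 Å (0.27).

Where does the transition state lie? The transition state comes at 35% of the stretch of the path in which the bonds change. I want its height next. The calculation puts it at a 17.9 kcal/mol barrier in electronic energy above the complex of the two partners at B3LYP-D3(BJ)/def2-SVP in the gas phase. Beside it stands a 22.3 kcal/mol barrier in electronic energy above the complex of the two partners at ωB97M-V/def2-TZVP//B3LYP-D3(BJ)/def2-SVP in the gas phase.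

Is this transition state early or late? Early or late is judged here by the bond orders: on average the two forming bonds have come 32% of their way at the transition state (early under 40%, late over 60%), which makes it early; the place on the way, in per cent of the stretch, is a second measure.

Do the two new bonds change together or one after the other? Along the path N4-C2 changes before N5-C1.

And which of the two has come further at the transition state? At the transition state, N4-C2 is further along than N5-C1.

At what point does each one reach the middle of its change? N4-C2 reaches half of its change at 40% of the stretch of the path in which the bonds change, and N5-C1 reaches half of its change at 65% of that stretch.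

I note the shape of the path as well: along the path the bonds change in one stage.

Now I look at N5-C1 and N4-C2 again. 76% of the way along the stretch of the path in which the bonds change, the electronic energy at B3LYP-D3(BJ)/def2-SVP in the gas phase lies 4.6 kcal/mol above the complex of the two partners; N5-C1 measures 1.92 Å (bond order 0.59), N4-C2 measures 1.53 Å (0.90).

The path goes on beyond the point at 76% of that stretch: the energy there is still 26.4 kcal/mol above the minimum at the product end of the path. The step comes with a reaction energy that comes to -21.8 kcal/mol in electronic energy between the minima at the two ends of the path at B3LYP-D3(BJ)/def2-SVP in the gas phase.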